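Look first at what sits around the reacting atoms. The reaction as drawn is `Fc1cc[c:3]([C:4](=[O:1])[N-:9][Br:8])cc1>>Fc1cc[c:3]([N:9]=[C:4]=[O:1])cc1.[Br-:8]`. On the left, N9 bears a bromine, Br8, and the formal negative charge. N9 is attached to the carbonyl carbon C4, and C4 also holds the oxygen O1 and the ring carbon C3. The ring carries a fluorine para to C3. On the right, C3 is bonded to N9, and Br8 stands alone as bromide. What must change? C3-N9 forms, C3-C4 breaks and N9-Br8 breaks, and C4-N9 rises to a double bond.

As drawn, from left to right, this step is a Hofmann rearrangement of an N-haloamide anion to an isocyanate and a halide ion.

How high would you put the barrier from the structures alone? A blind forecaster faced that very question. The forecaster pictured all these changes in one transition state. The forecaster reasoned that the aryl group should shift readily because its ring could bridge C4 and N9. It argued that this ring should spread the electron deficiency at N9 as bromide left. The para fluorine was thought to have a small net effect. The forecaster assumed that the solvent continuum would stabilise both the anionic reactant and the leaving bromide.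

And the energy of the whole step? The forecaster expected a downhill reaction. It reasoned that a weak nitrogen-bromine bond would be traded for a stable isocyanate and a well-solvated bromide. It judged that moving the charge onto a halide should add to the exothermicity.

Now turn to the calculation. For all that comes, the level is ωB97M-V/def2-TZVP//B3LYP-D3(BJ)/ma-def2-SVP (with p functions on hydrogen) in a conductor-like polarizable continuum model of water and the energies are given in electronic energy, unless something else is named; a barrier is counted from the reactant at its lowest located minimum; the geometries were optimised in that medium too. How high is the climb? You find a barrier in electronic energy above the reactant at its lowest located minimum at ωB97M-V/def2-TZVP//B3LYP-D3(BJ)/ma-def2-SVP (with p functions on hydrogen) in a conductor-like polarizable continuum model of water that comes to 19.6 kcal/mol. The blind forecast of 22.0 kcal/mol for the barrier in electronic energy above the reactant at its lowest located minimum at ωB97M-V/def2-TZVP//B3LYP-D3(BJ)/ma-def2-SVP (with p functions on hydrogen) in a conductor-like polarizable continuum model of water came out 2.4 kcal/mol too high.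

What if you start the count at the path's own reactant end? You then read a barrier in electronic energy above the minimum at the reactant end of the path at ωB97M-V/def2-TZVP//B3LYP-D3(BJ)/ma-def2-SVP (with p functions on hydrogen) in a conductor-like polarizable continuum model of water that comes to 19.6 kcal/mol.

Next, keep the structures and change the level alone. On the geometries optimised at B3LYP-D3(BJ)/ma-def2-SVP (with p functions on hydrogen), the saddle point's and those of the minima on both sides, the barrier in electronic energy above the reactant at its lowest located minimum in a conductor-like polarizable continuum model of water comes to 15.4 kcal/mol at B3LYP-D3(BJ)/ma-def2-SVP (with p functions on hydrogen), 17.1 kcal/mol at PBE0-D3(BJ)/def2-TZVP, 18.4 kcal/mol at ωB97X-D/def2-TZVP and 19.6 kcal/mol at ωB97M-V/def2-TZVP.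

Where does the step lead? You arrive at a reaction energy of -39.5 kcal/mol in electronic energy between the minima at the two ends of the path at ωB97M-V/def2-TZVP//B3LYP-D3(BJ)/ma-def2-SVP (with p functions on hydrogen) in a conductor-like polarizable continuum model of water. You also meet a reaction energy of -43.2 kcal/mol in electronic energy between the minima at the two ends of the path at B3LYP-D3(BJ)/ma-def2-SVP (with p functions on hydrogen) in a conductor-like polarizable continuum model of water. You can quote a reaction energy of -36.9 kcal/mol in electronic energy between the separate, relaxed molecules of the two sides at ωB97M-V/def2-TZVP//B3LYP-D3(BJ)/ma-def2-SVP (with p functions on hydrogen) in a conductor-like polarizable continuum model of water. The blind forecast of -35.0 kcal/mol for the reaction energy in electronic energy between the separate, relaxed molecules of the two sides at ωB97M-V/def2-TZVP//B3LYP-D3(BJ)/ma-def2-SVP (with p functions on hydrogen) in a conductor-like polarizable continuum model of water came out 1.9 kcal/mol too high, which counts as a hit.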